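`C[CH:7]=[CH2:2].CC(O)(O)[CH2:1][CH3:9]`

On the saturated partner, C1 is a methylene carbon bonded directly to the carbon that carries two hydroxyl groups and a methyl group, and C9 is the terminal methyl carbon next to it. The hydroxyl-bearing carbon is thus a neighbour of C1, and C1 separates it from C9. On propene, C7 is the internal alkene carbon and bears the methyl group, while C2 is the terminal methylene end. Neither of these two carbons carries an oxygen.

The step as drawn is `C[CH:7]=[CH2:2].CC(O)(O)[CH2:1][CH3:9]>>C[CH2:7][CH3:2].CC(O)(O)[CH:1]=[CH2:9]`. Reading the labels, H1 passes from C1 to C7 and H9 passes from C9 to C2. C7-H1 and C2-H9 form, C1-H1 and C9-H9 break, C1-C9 rises to a double bond and C7-C2 drops to a single bond. On the product side C7 and C2 belong to a saturated three-carbon chain, and C1 and C9 form the terminal alkene unit attached to the carbon with the two hydroxyl groups. The reacting atoms C1, H1, C7, C2, H9 and C9 make up a ring of six atoms at the transition state.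

From these structures alone, the forecaster reasoned that the two strong bonds being broken would make the transfer costly. It argued that only the new carbon-hydrogen bonds and the new double bond would pay for that cost. It expected a barrier in the range usual for transfers of two hydrogens from a saturated carbon chain to an alkene, with the two hydroxyl groups lowering it somewhat. The transition state should lie centrally along the path. The forecaster mistakenly thought C1-H1 would be weakened by donation from the oxygen lone pairs, which are in fact cut off from C1 by a saturated carbon. It reasoned that this bond would therefore change before C9-H9, a primary and unactivated bond that should lag. The difference should stay moderate, and the path should run in one stage with no hidden intermediate.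

The path can now be followed from the reactant end. Two conventions apply from here on. What follows is electronic energy at B3LYP-D3(BJ)/def2-SVP in the gas phase wherever nothing else is named, with each barrier counted from the complex of the two partners. The charges are IAO charges and the bond orders are of Wiberg's kind, in the IAO basis.

What there is to look at in the molecule is the set of four carbon-hydrogen contacts in the ring: C7-H1 and C2-H9 on the propene side, C1-H1 and C9-H9 on the side of the saturated partner. 3% into the stretch of the path in which the bonds change, the electronic energy at B3LYP-D3(BJ)/def2-SVP in the gas phase stands at 18.6 kcal/mol above the complex of the two partners; C7-H1 is 1.87 Å long (bond order 0.06), C2-H9 is 1.89 Å long (0.06), C1-H1 is 1.11 Å long (0.89), C9-H9 is 1.11 Å long (0.91).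

The next thing to locate is the saddle point between the two ends. Where does the transition state lie on this path? The transition state lies at 51% of the stretch of the path in which the bonds change. How high does it stand? In the calculation, the climb to that point comes out as a barrier of 46.9 kcal/mol in electronic energy above the complex of the two partners at B3LYP-D3(BJ)/def2-SVP in the gas phase. Beside it stands a barrier of 54.2 kcal/mol in electronic energy above the complex of the two partners at ωB97M-V/def2-TZVP//B3LYP-D3(BJ)/def2-SVP in the gas phase. On the height of the climb, the blind forecast of 52.0 kcal/mol for the barrier in electronic energy above the complex of the two partners at B3LYP-D3(BJ)/def2-SVP in the gas phase was 5.1 kcal/mol too high.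

How do the four contacts stand at the saddle point itself? 51% into the stretch of the path in which the bonds change, the electronic energy at B3LYP-D3(BJ)/def2-SVP in the gas phase stands at 46.9 kcal/mol above the complex of the two partners; C7-H1 is 1.40 Å long (bond order 0.45), C2-H9 is 1.35 Å long (0.50), C1-H1 is 1.36 Å long (0.48), C9-H9 is 1.40 Å long (0.45). Its place on the path is the next matter: the blind forecast that the transition state would be central holds: judged by how far the bond changes have come, the transition state is central.

Do the bonds change together or one after the other? The two breaking bonds come in for a look of their own. C1-H1 reaches half of its change at 51% of the stretch of the path in which the bonds change, and C9-H9 reaches half of its change at 50% of that stretch. At the transition state, C9-H9 and C1-H1 are about equally far along. The blind forecast that C1-H1 would change before C9-H9 along the path does not hold: along the path C9-H9 and C1-H1 change together.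

The forming pair gets the same reading. C7-H1 reaches half of its change at 52% of the stretch of the path in which the bonds change, and C2-H9 reaches half of its change at 50% of that stretch. Along the path C2-H9 and C7-H1 change together, and C2-H9 and C7-H1 are about equally far along at the transition state. The blind forecast that the path would run in one stage holds: the path runs in one stage.

Beyond the saddle point the same four contacts can be read once more. 76% into the stretch of the path in which the bonds change, the electronic energy at B3LYP-D3(BJ)/def2-SVP in the gas phase stands at 28.4 kcal/mol above the complex of the two partners; C7-H1 is 1.11 Å long (bond order 0.84), C2-H9 is 1.11 Å long (0.85), C1-H1 is 1.73 Å long (0.11), C9-H9 is 1.72 Å long (0.11). At 76% of that stretch the path is not yet at its end: the energy there lies 26.7 kcal/mol above the minimum at the product end of the path. Across the whole step the calculation gives a reaction energy of 1.7 kcal/mol in electronic energy between the minima at the two ends of the path at B3LYP-D3(BJ)/def2-SVP in the gas phase.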